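Groups on the reacting atoms, straight from the drawing: `CCO[C:6]#[CH:1].C[S:3][OH:8]>>CCO/[CH:6]=[CH:1]/[S@:3](C)=[O:8]`. The alkyne is ethoxyethyne, and its partner is methanesulfenic acid. C6 is the alkyne carbon that carries the ethoxy group through the ether oxygen; C1 is the terminal carbon and holds one hydrogen of its own. On the other molecule, S3 carries a methyl group and O8, and O8 carries H8. Worth noting: the hydrogen and the sulfur go to opposite ends of the triple bond. H8 moves off O8, where O8-H8 breaks, and lands on C6, where C6-H8 forms. S3 attaches to C1 as C1-S3 forms, in the same step. C6-C1 drops from a triple to a double bond. New in the product: C6 bears the former H8, C1 bears S3, and S3 holds O8 by a drawn double bond, a sulfoxide group, with S3 now a stereocentre as drawn. This reaction's class has a card (the numbers of one class's reactions, counted together), which rests on 43 reactions of our own computing; each is, as drawn, a syn addition of a sulfenic acid to an alkyne over five centres, giving the vinyl sulfoxide; these reactions all pair a terminal alkyne with methanesulfenic acid or another sulfenic acid; the card takes, of each reaction, the path that forms the new stereogenic double bond in the (E) form. Among the card's reactions the group on the triple bond and the group on the sulfur of a sulfenic acid change; that is all in which they differ as drawn. Energies are electronic energies at ωB97M-V/def2-TZVP//B3LYP-D3(BJ)/def2-SVP in the gas phase; a barrier counts from the separated molecules. Half of the card's barriers lie under 14.5 kcal/mol, half over it; the middle eight tenths reach from 9.9 kcal/mol to 17.8 kcal/mol. Tried on its own members, each left out in turn, the median of the others misses the calculated barrier by 2.6 kcal/mol on the mean; 42% of these estimates lie within two kcal/mol. The other members' median gives this reaction 14.5 kcal/mol. Computed for this reaction itself, the barrier is 15.6 kcal/mol. This reaction's barrier falls inside the span of eight of ten of the card's barriers. Estimate and calculation lie 1.1 kcal/mol apart, the estimate too low; on the mean the card errs by 2.6 kcal/mol, so this miss is the smaller. At the saddle point, eight of ten of the card's reactions show C6-H8 at 1.41 Å to 1.57 Å; estimate 1.49 Å, calculation 1.53 Å; eight of ten of the card's reactions show C1-S3 at 2.28 Å to 2.38 Å; estimate 2.33 Å, calculation 2.39 Å; eight of ten of the card's reactions show O8-H8 at 1.09 Å to 1.19 Å; estimate 1.14 Å, calculation 1.11 Å.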